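`C1[C@@]23c4c([C@H](C[C@H]2C(CCC3)(C)C)O1)[c:1]c(OC[CH:3]=[CH2:4])c(c4)O`

Student: What does the radical on the aromatic ring do to the allyl group beside it?

Tutor: How high a barrier stands between the radical carbon C1 and a new bond to C3? Let us read the structures before we touch any energy. The reaction as drawn is `C1[C@@]23c4c([C@H](C[C@H]2C(CCC3)(C)C)O1)[c:1]c(OC[CH:3]=[CH2:4])c(c4)O>>[C@@]123[C@@H](C[C@H](OC3)c3c2cc(c2[c:1]3[C@@H:3](CO2)[CH2:4])O)C(CCC1)(C)C`. Read left to right, the step is a five-membered ring closure by an aryl radical on an allyl group.

C1 is the ring carbon that carries the radical. One of its ring neighbours bears the oxygen of the allyl group, and a methylene group links that oxygen to C3. C3 holds one hydrogen and is double-bonded to the terminal C4. The other ring neighbour of C1 bears a carbon of the polycyclic framework, and that carbon holds an ether oxygen. Next to the allyl oxygen's ring carbon stands a ring carbon with a hydroxyl group.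

Now the bonds. C3-C1 forms, and the drawn structures show no bond breaking. C4-C3 becomes a single bond. In the product, C4 is a methylene end that bears the radical.

This leaves three questions. How far apart are C1 and C3 in the transition structure? What does the double bond look like there? And how much energy does the step cost?

The transition state shows C3-C1 of length 2.32 Å at the transition state, with C4-C3 of length 1.34 Å at the saddle point. For the double bond, compare C4-C3 measuring 1.32 Å at the path's reactant end. The new ring carries C3-C1 of length 1.52 Å at the path's product end, with C4-C3 measuring 1.48 Å at the path's end.

Turning to energies, barriers count from the minimum at the start of the path, as gas-phase free energy (Grimme's treatment of low modes, at 298 K and 1 atm). A neural network potential named OrbMol v2 supplied energies and coordinates.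

The step has a 3.3 kcal/mol barrier. And where does it finish? The calculation yields a -31.9 kcal/mol reaction energy from one end of the path to the other. The path was traced from one starting conformer. The potential stands in for ωB97M-V in def2-TZVPD.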